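How high is the barrier when the acyl group of this molecule passes from one oxygen to the other, and how far does that figure differ from one set of surroundings to another?

Let us begin with the drawing: `CC[C:4](=[O:1])/[CH:7]=[C:9](/C)[O:6][C:5](=O)C1CCC1>>CC/[C:4]([O:1][C:5](=O)C1CCC1)=[CH:7]/[C:9](C)=[O:6]`. On the left, C4 carries an ethyl group and a doubly bonded oxygen, O1, so C4 is a ketone carbon. Next to it stands C7, an alkene carbon with one hydrogen. C7 is doubly bonded to C9, and C9 carries a methyl group and the oxygen O6. O6 is joined to C5, the carbonyl carbon of an ester. The acyl group ends in a cyclobutyl group, a ring of four carbons.

Now trace the chain O1, C4, C7, C9, O6: it has five atoms, with an oxygen at each end, and C5 is bonded to the oxygen at one end only. On the right, C5 stands on the oxygen at the other end. One bond forms, O1-C5, and one breaks, O6-C5. The ketone is gone from C4 and a new one stands at C9, with the alkene now between C4 and C7. The ethyl group and the methyl group keep their places, so the two ends of the chain stay distinct, and the product is a different compound from the reactant. All of this happens in one step, and the question left open is the height of its barrier.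

Each number in a solvent rests on single points at the gas-phase geometries, in electronic energy at B3LYP-D3(BJ)/def2-SVP, and is set against the gas phase; the barrier is counted from the minimum at the reactant end of the path; up to 0.5 kcal/mol counts as about the same. The calculation gives this acyl transfer a barrier of 12.7 kcal/mol in the gas phase. In the conductor-like model acetonitrile raises the barrier by 0.4 kcal/mol and toluene raises it by 0.2 kcal/mol: both count as about the same as in the gas phase. In SMD acetonitrile leaves the barrier unchanged to the tenth of a kcal/mol and toluene lowers it by 0.2 kcal/mol: both count as about the same as in the gas phase. For each solvent the two continuum models, the conductor-like one and SMD, give barriers within 0.5 kcal/mol of each other. The cyclobutyl ring stays attached to C5 on both sides of the step. By charge is meant the IAO charge. The labelled atoms are the two oxygens O1 and O6, the three carbons C4, C7 and C9 of the chain between them, and the acyl carbon C5; at them O1-C5 forms, O6-C5 breaks, C4-C7 and C9-O6 each rise to a double bond, and O1-C4 and C7-C9 each drop to a single bond. At the transition state the labelled atoms bear 0.14 e more charge, signs aside, than at the reactant end of the path. Of every 100 steps computed alike whose labelled atoms bear over 0.10 e more charge, signs aside, at the transition state, acetonitrile in the conductor-like model lowers the barrier in 62, leaves it about the same in 21 and raises it in 17: this step is one of the 21 with about the same barrier; in SMD acetonitrile leaves this step's barrier about the same.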